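How high is the barrier between two open-chain molecules and the ring they close? The step runs as `C[C:5](C#N)=[N+:1]=[N-:7].CC/[CH:9]=[N:2]/C>>CC[C@@H:9]1[C@:5](C)(C#N)[N:1]=[N:7][N:2]1C`. The step drawn here, read from left to right, is a 1,3-dipolar cycloaddition of a diazo compound to an imine. Partner A is `C[C:5](C#N)=[N+:1]=[N-:7]`, which bears N1, C5 and N7, and partner B is `CC/[CH:9]=[N:2]/C`, which bears N2 and C9.

Start with what the drawing shows. In partner A, C5 bears a methyl group and a cyano group and is doubly bonded to N1, which carries a formal positive charge. N1 is doubly bonded in turn to N7, which carries a formal negative charge. In partner B, C9 bears an ethyl group and a hydrogen, N2 bears a methyl group, and these two atoms are joined by a double bond. In the product C5 is bonded to C9 and N7 to N2, so a ring of five atoms closes, running through C5, N1, N7, N2 and C9. Two new bonds have to form, C5-C9 and N7-N2. C5-N1 drops to a single bond, and C9-N2 drops to a single bond. N1-N7 is drawn double on both sides.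

What has to be known? Do the bonds change in one stage or in several? How long are the new bonds at the saddle point? Does charge pass from one partner to the other, and in which direction? The drawing settles none of this.

Bond orders are Wiberg bond orders in the IAO basis and charges are IAO charges, at B3LYP-D3(BJ)/def2-SVP. Take the path itself. Along the path the bonds change in one stage. Its saddle point, with a single imaginary frequency of 422i cm-1, has lengths of 2.13 Å for C5-C9 and 2.07 Å for N7-N2 at the transition state. The closed ring then has C5-C9 at 1.56 Å at the product end of the path and N7-N2 at 1.35 Å.

Distances alone leave open how much bonding is present. The bond order of C5-C9 at the transition state, 0.42, and that of N7-N2, 0.37, are about the same. On average the two forming bonds stand at 38% of their change in bond order at the transition state, and the saddle point is early. What of the bonds that the partners bring with them? The saddle point has C5-N1 with a bond order of 1.08 at the transition state, C9-N2 with a bond order of 1.49 and N1-N7 with a bond order of 2.32.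

Now the charge. Partner A has given up 0.04 e of charge at the transition state, and partner B has taken up 0.04 e of charge at the transition state.

Only now comes the height itself. Unless something else is named, barriers are counted from the complex of the two partners and given in electronic energy, in the gas phase, at ωB97M-V/def2-TZVP//B3LYP-D3(BJ)/def2-SVP. For this step the calculation arrives at a barrier of 26.7 kcal/mol at ωB97M-V/def2-TZVP//B3LYP-D3(BJ)/def2-SVP in the gas phase, in electronic energy, above the complex of the two partners. Does that figure hang on the functional and the basis set? Keeping the structures of the saddle point and of the minima on both sides as B3LYP-D3(BJ)/def2-SVP gave them, the barrier in electronic energy above the complex of the two partners in the gas phase is 25.5 kcal/mol at B3LYP-D3(BJ)/def2-SVP, 23.1 kcal/mol at B3LYP-D3(BJ)/6-31G(d), 25.6 kcal/mol at M06-2X/6-31G(d), 24.5 kcal/mol at PBE0-D3(BJ)/def2-SVP and 26.7 kcal/mol at ωB97M-V/def2-TZVP. And does a surrounding medium move it? Going from the gas phase to a conductor-like polarizable continuum model of acetonitrile at B3LYP-D3(BJ)/def2-SVP, in electronic energy, raises the barrier, counted from the separated molecules, by 1.3 kcal/mol. Going from the gas phase to a conductor-like polarizable continuum model of toluene at B3LYP-D3(BJ)/def2-SVP, in electronic energy, moves the barrier, counted from the separated molecules, by 0.7 kcal/mol: the two values count as about the same.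

Where does the step end? The path closes with a reaction energy of -21.4 kcal/mol at ωB97M-V/def2-TZVP//B3LYP-D3(BJ)/def2-SVP in the gas phase, in electronic energy, between the minima at the two ends of the path.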